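The forecaster pictured one formyl carbon passing from oxygen to oxygen in `COC(OC)[C:5](=[O:7])/[CH:3]=[C:9](/C)[O:8][CH:2]=O>>COC(OC)/[C:5]([O:7][CH:2]=O)=[CH:3]/[C:9](C)=[O:8]`. As drawn, from left to right, this step is a 1,5-shift of an acyl group between the two oxygens of an enol ester of a 1,3-dicarbonyl compound.

What does the drawing itself settle? C2 carries the hydrogen and its own carbonyl oxygen, and on the left it is bonded to O8, which sits on C9. C9 also bears a methyl group, and C3 links it to C5, which holds O7 and the dimethoxymethyl group. On the right the same C2 is bonded to O7, so O7-C2 forms and O8-C2 breaks. The drawing moves the double bonds as well: C5-C3 rises to a double bond, C3-C9 drops to a single bond, C9-O8 rises to a double bond, and O7-C5 drops to a single bond. All of that can be read off. How high the path climbs, how long the two carbon-oxygen bonds are at its top, and where along the path that top lies cannot be read off, and each of these needs a number.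

The forecaster reasoned that reactant and product were the same type of compound. The two ends should then lie close in energy, and the transition state should sit near the midpoint of the path. The forecaster thought the shift geometrically comfortable on a conjugated framework. It expected a price all the same: the formyl carbon would have to distort from planar to tetrahedral while a strong ester bond broke. That price should fix the barrier. The forecaster expected both partial bonds to have the length typical of carbon-oxygen bonds at an acyl transfer, with O7-C2 a touch longer than O8-C2.

Does one barrier separate the two ends, or several? The path runs in one stage, and its transition state has a single imaginary frequency of 349i cm-1.

How much energy lies between the ends, and how much above them? Unless something else is named, an energy here is an electronic energy at ωB97M-V/def2-TZVP on geometries from B3LYP-D3(BJ)/def2-SVP in the gas phase and a barrier is counted from the minimum at the reactant end of the path. The calculation arrives at a reaction energy that comes to -1.5 kcal/mol in electronic energy between the minima at the two ends of the path at ωB97M-V/def2-TZVP//B3LYP-D3(BJ)/def2-SVP in the gas phase. The climb comes out as a barrier that comes to 11.6 kcal/mol in electronic energy above the minimum at the reactant end of the path at ωB97M-V/def2-TZVP//B3LYP-D3(BJ)/def2-SVP in the gas phase. The blind forecast of 26.0 kcal/mol for the barrier in electronic energy above the minimum at the reactant end of the path at ωB97M-V/def2-TZVP//B3LYP-D3(BJ)/def2-SVP in the gas phase came out 14.4 kcal/mol too high.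

What length does the forming bond have at the top of the path? The yardstick is O7-C2 measuring 1.36 Å at the product end of the path. Against it stands O7-C2 measuring 1.68 Å at the transition state. The forecast of 1.92 Å for O7-C2 came out 0.24 Å too long. The bond that breaks needs the same check. Its yardstick is O8-C2 measuring 1.36 Å at the reactant end of the path, and the optimised structure has O8-C2 measuring 1.66 Å at the transition state. The forecast of 1.86 Å for O8-C2 came out 0.20 Å too long. Set against each other, O7-C2 at the transition state, 1.68 Å, and O8-C2, 1.66 Å, are about the same.

Where along the path does the top lie? Lengths need a scale for that question. By bond order is meant the Wiberg bond order in the IAO basis, by charge the IAO charge, at B3LYP-D3(BJ)/def2-SVP. The two bonds in question appear as O7-C2 with a bond order of 0.54 at the transition state and O8-C2 with a bond order of 0.55. Along the carbon chain stand C5-C3 with a bond order of 1.39 and C3-C9 with a bond order of 1.35. The oxygen ends of the chain have C9-O8 with a bond order of 1.38 and O7-C5 with a bond order of 1.38.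

What of the charges on the three atoms at the centre of the shift? The migrating carbon has C2 with a charge of 0.42 e at the reactant end of the path and C2 with a charge of 0.42 e at the transition state. The receiving oxygen has O7 with a charge of -0.41 e at the reactant end of the path and O7 with a charge of -0.36 e at the transition state. The departing oxygen has O8 with a charge of -0.31 e at the reactant end of the path and O8 with a charge of -0.36 e at the transition state.

How far has each bond come? O7-C2 stands at 51% of its change in bond order, and O8-C2 stands at 47% of its change in bond order. On average the two forming and breaking bonds stand at 49% of their change in bond order. The motion across the barrier needs checking too: O7-C2 makes up 52% of the stretching of the two forming and breaking bonds in the imaginary mode, and O8-C2 makes up 48% of the stretching of the two forming and breaking bonds in the imaginary mode. At the transition state, O7-C2 and O8-C2 are about equally far along. The blind forecast that the transition state would be central holds: the transition state is central.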